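The forecaster could see the two drawn reactants, the drawn product, the list of bonds that change and the level at which the barrier was asked; it could see no energy, no distance and no bond order. The reaction is `[C-:4]#[O+:6].C=[C:8](O)[NH2:5]>>C=[C:8](O)[C:4](=[O:6])[NH2:5]`, and partner A is `[C-:4]#[O+:6]`, which bears C4 and O6, and partner B is `C=[C:8]([NH2:5])O`, which bears N5 and C8. Read off the structures, C4 enters between C8 and N5. The bonds C4-C8 and C4-N5 form, the bond C8-N5 breaks, and the hydroxyl group and the terminal methylene end of partner B appear unchanged on both sides of the arrow.

The forecaster reasoned that C4 would have to give electrons to C8 and accept the lone pair of N5 in the same step, through a three-centre arrangement. It thought that C8, flanked by the hydroxyl and amino groups, should be a poor acceptor for the lone pair on C4. It reasoned that the lone pair on N5 would be partly spread into the neighbouring double bond, and that this should weaken it as a donor. The forecaster argued that the cost of breaking the strong link from C8 to N5 would fall due while the new bonds were still weak, so that the barrier should be high. For the geometry it expected C4-C8 to be still long at the saddle point and C8-N5 to be stretched beyond its resting length. The forecaster concluded that the transition state should be central, since the new bonds would form in concert with the loss of a strong one.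

The optimised saddle point has a single imaginary frequency of 533i cm-1, and three of the four labelled atoms, C4, C8 and N5, form a ring in it, with O6 outside. Between C4 and C8 the structure shows a C4-C8 distance of 1.49 Å at the transition state, set against a C4-C8 distance of 1.51 Å at the product end of the path. The blind forecast of 1.95 Å for C4-C8 at the transition state was 0.46 Å too long. The bond that has to go starts from a C8-N5 distance of 1.38 Å at the reactant end of the path and stands at a C8-N5 distance of 1.66 Å at the transition state. On this length, the forecast of 1.85 Å for C8-N5 was 0.19 Å too long. The third side of the ring is C4-N5, for which the calculation finds a C4-N5 distance of 1.62 Å.

The motion across the saddle point can be divided among the three bonds: C4-C8 makes up 1% of the stretching of the three forming and breaking bonds in the imaginary mode, while C4-N5 makes up 47% of the stretching of the three forming and breaking bonds in the imaginary mode and C8-N5 makes up 52% of the stretching of the three forming and breaking bonds in the imaginary mode.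

For the height of the saddle point a convention is needed: what follows is electronic energy at M06-2X/def2-TZVP on geometries from B3LYP-D3(BJ)/def2-SVP in the gas phase wherever nothing else is named, with each barrier counted from the separated molecules. Across the three methods, the barrier in electronic energy above the separated molecules in the gas phase, always with the saddle point and the minima on both sides as optimised at B3LYP-D3(BJ)/def2-SVP, comes to 65.0 kcal/mol at B3LYP-D3(BJ)/def2-SVP, 76.1 kcal/mol at ωB97M-V/def2-TZVP and 75.7 kcal/mol at M06-2X/def2-TZVP. With respect to this energy, the blind forecast of 58.0 kcal/mol for the barrier in electronic energy above the separated molecules at M06-2X/def2-TZVP//B3LYP-D3(BJ)/def2-SVP in the gas phase was 17.7 kcal/mol too low.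

The remaining question is how far the bonds have come at the saddle point, and here bond orders are Wiberg bond orders in the IAO basis and charges are IAO charges, at B3LYP-D3(BJ)/def2-SVP. In these terms C4-C8 has covered 92% of the way to its product bond order at the transition state, C4-N5 has covered 56% of the way to its product bond order and C8-N5 has covered 44% of the way to its product bond order. The carbonyl partner keeps a C4-O6 bond order of 1.92. Over the ring, the three forming and breaking bonds have made 64% of their change in bond order on average. Regarding the place of the saddle point on the path, the blind forecast that the transition state would be central does not hold: the saddle point is late.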